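The forecaster could see the two structures. It could see which bonds change, the level and the medium. It could see no number of the calculation: no energy, no length, no charge. I start where it started, with the drawing.

The step is `COC(=O)C[C:5](=[O:2])[Si:3](C)(C)C>>COC(=O)C[C:5][O:2][Si:3](C)(C)C`. As drawn, from left to right, this step is a 1,2-shift of silicon from carbon to oxygen in an acylsilane.

I read the left side first. Si3 is bonded to C5, the carbonyl carbon, and its other three bonds go to methyl groups. C5 is double-bonded to O2. C5 also carries a methylene, which leads on to the methyl ester. Now the right side. Si3 is bonded to O2. C5 has two bonds left, one to O2 and one to the methylene, so it is a divalent carbon. Si3-O2 forms and Si3-C5 breaks. C5-O2 drops to a single bond.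

What does silicon gain, and what does carbon pay? The forecaster thought the gain lay in the strength of the silicon-oxygen bond and in the oxophilicity of silicon. It reasoned that the price was the divalent carbon at C5. In the forecaster's view the oxygen lone pair would be the one real help for that carbon. The forecaster judged that the methylene and the ester group would offer essentially nothing. It concluded that the step should be uphill and that the barrier should lie above the reaction energy. The forecaster inferred from this that the transition state would look like the product. Si3-C5 should be well broken at that point, and Si3-O2 should be fairly well formed. The forecaster concluded with a barrier, a late saddle point and a distance for each of the two bonds.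

Now I leave the drawing. What follows is electronic energy at PBE0-D3(BJ)/def2-SVP on geometries from B3LYP-D3(BJ)/def2-SVP in the gas phase wherever nothing else is named, with each barrier counted from the minimum at the reactant end of the path.

I take the far end of the path now. The calculation has a 30.7 kcal/mol reaction energy in electronic energy between the minima at the two ends of the path at PBE0-D3(BJ)/def2-SVP//B3LYP-D3(BJ)/def2-SVP in the gas phase.

Next, the climb. The step carries a barrier in electronic energy above the minimum at the reactant end of the path at PBE0-D3(BJ)/def2-SVP//B3LYP-D3(BJ)/def2-SVP in the gas phase that comes to 36.8 kcal/mol. The blind forecast of 32.0 kcal/mol for the barrier in electronic energy above the minimum at the reactant end of the path at PBE0-D3(BJ)/def2-SVP//B3LYP-D3(BJ)/def2-SVP in the gas phase came out 4.8 kcal/mol too low.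

I check the saddle point itself. It has a single imaginary frequency of 214i cm-1. The path has a single stage.

On to the bond that breaks. It begins with an Si3-C5 distance of 1.94 Å at the reactant end of the path. Then comes an Si3-C5 distance of 2.05 Å at the transition state. The forecast of 2.30 Å for Si3-C5 came out 0.25 Å too long.

Now the bond that forms. I read it from its far end, with an Si3-O2 distance of 1.76 Å at the product end of the path. Then comes an Si3-O2 distance of 1.89 Å at the transition state. The forecast of 1.95 Å for Si3-O2 came out 0.06 Å too long, which counts as a hit.

One question remains: the look of the saddle point. Charges are IAO charges and bond orders are Wiberg bond orders in the IAO basis, at B3LYP-D3(BJ)/def2-SVP.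

I begin with the atoms. Si3 has a charge of 1.04 e on Si3 at the reactant end of the path, then a charge of 1.23 e on Si3 at the transition state. O2 has a charge of -0.39 e on O2 at the reactant end of the path, then a charge of -0.45 e on O2 at the transition state.

Now the bonds. The optimised structure has Si3-O2 with a bond order of 0.39 and Si3-C5 with a bond order of 0.47. Beside them stands C5-O2 with a bond order of 1.64. Of the stretching of the two forming and breaking bonds in the imaginary mode, Si3-O2 makes up 51%. The pair shows a synchronicity of 0.87 at the transition state.

I put the progress of each bond down. Si3-O2 stands at 57% of its change in bond order at the transition state. Si3-C5 stands at 44% of its change in bond order. The two forming and breaking bonds have made 50% of their change in bond order on average. The blind forecast that the transition state would be late does not hold: the saddle point is central. With the geometries unchanged, a better level, ωB97M-V/def2-TZVP, gives this step a barrier of 30.5 kcal/mol and a reaction energy of +22.5 kcal/mol.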